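The groups at the reacting atoms can be read directly from the reaction as drawn, `[CH3:3][OH:4].C/[N:5]=[CH:6]/CCC#N>>[CH2:3]=[O:4].C[NH:5][CH2:6]CCC#N`. As drawn, from left to right, this step is an uncatalysed transfer of two hydrogens from an alcohol to an imine. The alcohol is methanol: C3 is a methyl carbon that bears three hydrogens, H3 among them, and a single bond to O4, and O4 bears H4. The imine has a double bond between N5 and C6. N5 carries a methyl group and no hydrogen. C6 carries one hydrogen and a chain of two methylene groups that ends in a cyano group. Neither molecule bears a formal charge, and the substituents of the imine stand on opposite ends of its double bond, one on N5 and one on C6.

Two bonds to hydrogen break and two form. On the alcohol side, H3-C3 breaks and O4-H4 breaks. On the imine side, H3-C6 forms and H4-N5 forms. H3 is thus bonded to carbon on both sides of the arrow, to C3 on the left and to C6 on the right, whereas H4 is bonded to O4 on the left and to N5 on the right. Between the heavy atoms, C3-O4 rises to a double bond and C6-N5 drops to a single bond. The two other hydrogens on C3 and the hydrogen already on C6 stay on those atoms on both sides of the arrow, as do the methyl group on N5 and the chain on C6. The cyano group takes no part in the bond changes as drawn. The right side again holds two separate molecules: formaldehyde, `[CH2:3]=[O:4]`, and the secondary amine `C[NH:5][CH2:6]CCC#N`. New in them are a carbonyl group at C3 and a hydrogen at N5, and C6 is now a methylene carbon.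

Counted from the separated molecules; in this class two molecules meet at the saddle point; all at B3LYP-D3(BJ)/def2-SVP, geometries and harmonic frequencies too, as ideal gases at 298.15 K and 1 atm each. The Gibbs free energy of activation is the electronic barrier plus the changes in zero-point energy and thermal enthalpy, plus the entropy term, which is minus the temperature times the change in entropy. The barrier goes from 20.8 kcal/mol in electronic energy to 31.1 kcal/mol in free energy: by +10.3 kcal/mol. By itself the entropy term is +12.6 kcal/mol: two molecules that moved freely are one unit at the saddle point, and that motion is now vibration. In the 76 reactions counted for this class the median correction is +10.6 kcal/mol, four in five from +10.0 kcal/mol to +12.3 kcal/mol; here it lies inside that range. A margin of 1.7 kcal/mol around the electronic barrier plus 10.6 kcal/mol took in at least four in five of these reactions: keep it for a further reaction. Here: 31.4 kcal/mol by the sum, 31.1 kcal/mol by the calculation: 0.3 kcal/mol apart, inside the margin. On the same geometries the more reliable ωB97M-V/def2-TZVP gives this step an electronic barrier of 30.8 kcal/mol.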